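`C/[C:3](C(=O)C(F)(F)F)=[S+:9]\[O-:4].CC[C:2]#[C:5]C`

Start with a ring of five atoms: C3, S9, O4, C2 and C5. You read it off this drawing: `C/[C:3](C(=O)C(F)(F)F)=[S+:9]\[O-:4].CC[C:2]#[C:5]C>>CC[C:2]1=[C:5](C)[C@@:3](C)(C(=O)C(F)(F)F)[S:9][O:4]1`. As drawn, from left to right, this step is a 1,3-dipolar cycloaddition of a sulfine (a thiocarbonyl oxide) to an alkyne. This sulfine has two forms, and this step starts from the one with the larger group on carbon across from the oxygen; its barrier and reaction energy count from that form alone. To keep the names straight, partner A is `C/[C:3](=[S+:9]\[O-:4])C(=O)C(F)(F)F`, which bears C3, O4 and S9, and partner B is `C[C:5]#[C:2]CC`, which bears C2 and C5.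

What must change on the way across? Look at the right-hand side of the drawing. Two bonds form, C3-C5 and O4-C2, and they close the ring. C3-S9 is double on the left and drops to a single bond on the right. C5-C2 is triple on the left and double in the ring. S9-O4 is single on both sides, but on the left S9 carries a formal plus charge and O4 a formal minus charge, and on the right both charges are gone.

Now the neighbours. C3 carries a methyl group and a carbonyl group that bears a trifluoromethyl group. C5 carries a methyl group, and C2 an ethyl group. Two things are open for you now. How far have the new bonds come at the saddle point? And which partner gives electrons?

Take the geometry. The optimised saddle point has 2.21 Å for C3-C5 and 2.15 Å for O4-C2 at the transition state. Set these beside the finished ring, with C3-C5 at 1.53 Å at the product end of the path and O4-C2 at 1.38 Å.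

How far is that in terms of bonding? A word on the measure: the bond orders are of Wiberg's kind, in the IAO basis and the charges are IAO charges, at B3LYP-D3(BJ)/def2-SVP. The bond order of C3-C5 at the transition state, 0.35, and that of O4-C2, 0.30, are about the same. On average the two forming bonds stand at 32% of their change in bond order at the transition state, and the saddle point is early. What about the other ring bonds? The same structure has C3-S9 with a bond order of 1.21 at the transition state, C5-C2 with a bond order of 2.36 and S9-O4 with a bond order of 1.17. Does the path pause anywhere on the way? The path runs in one stage.

Which partner gives electrons? Take the two frontier gaps: the gap from the HOMO of partner B to the LUMO of partner A at B3LYP-D3(BJ)/def2-SVP, 2.9 eV, is smaller than the gap from the HOMO of partner A to the LUMO of partner B at B3LYP-D3(BJ)/def2-SVP, 8.9 eV. And the charge? Partner B has given up 0.14 e of charge at the transition state.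

Now for energies. Unless something else is named, an energy here is an electronic energy with zero-point energy at PBE0-D3(BJ)/def2-TZVP on geometries from B3LYP-D3(BJ)/def2-SVP in the gas phase and a barrier is counted from the complex of the two partners. What does it cost to bend each partner into shape? The electronic distortion energy of partner A at B3LYP-D3(BJ)/def2-SVP in the gas phase, 17.1 kcal/mol, is larger than that of partner B, 13.3 kcal/mol. How high is the climb over the saddle point? The calculation gives a 28.6 kcal/mol barrier at PBE0-D3(BJ)/def2-TZVP//B3LYP-D3(BJ)/def2-SVP in the gas phase, in electronic energy with zero-point energy, above the complex of the two partners. And where does the step end? It closes with a reaction energy of -37.4 kcal/mol at PBE0-D3(BJ)/def2-TZVP//B3LYP-D3(BJ)/def2-SVP in the gas phase, in electronic energy with zero-point energy, between the minima at the two ends of the path.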